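What exactly changes in this step, atom by atom, and what does each molecule become?

Let us read the drawing, beginning with what sits at the reacting atoms: `C[C:1](Cl)=[CH2:2].FC(F)(F)c1cccc([C:8](=[O:7])[O:6][OH:9])c1>>C[C@:1]1(Cl)[CH2:2][O:9]1.FC(F)(F)c1cccc([C:8]([OH:7])=[O:6])c1`. As drawn, from left to right, this step is an epoxidation of an alkene by a peracid (the Prilezhaev reaction).

Take the alkene on the left. C1 carries a methyl group and a chlorine atom, and its double bond runs to C2, a methylene end with two hydrogens. Beside it stands the peracid, a benzene ring of six carbons with two substituents in a meta relationship: a trifluoromethyl group and the peracid group. That group begins at C8, which is joined to the ring, holds O7 by a double bond and holds O6 by a single bond. O6 is joined to O9, and O9 carries H9.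

On the right stand two molecules. One is an epoxide, a three-membered ring of C1, C2 and O9, drawn with one configuration at C1. The other is a carboxylic acid, in which C8 is joined to O6 and to O7, and O7 carries the former H9.

Now the bonds. O9-O6 breaks and O9 passes to the alkene carbons, where C2-O9 and C1-O9 form. O9-H9 breaks as well, and H9 passes to O7, where H9-O7 forms. C2-C1 drops to a single bond. At C8 the two oxygens trade their bonds: C8-O7 drops to a single bond, and O6-C8 rises to a double bond.

One set of geometries, optimised at B3LYP-D3(BJ)/def2-SVP, serves both levels; reaction energies are differences between the separate, relaxed molecules of the two sides; electronic energies in the gas phase are used throughout. The reaction energy of this step is -49.8 kcal/mol at B3LYP-D3(BJ)/def2-SVP, -51.4 kcal/mol at ωB97M-V/def2-TZVP; the shift is -1.6 kcal/mol. Over 503 counted steps of this class, the shift has a median of -2.0 kcal/mol, eight of ten from -2.8 kcal/mol to -1.4 kcal/mol; this step, one of those counted, lies inside that span. For a further step in this class, the reaction energy at ωB97M-V/def2-TZVP is estimated as the one at B3LYP-D3(BJ)/def2-SVP less 2.0 kcal/mol, with a margin of 0.8 kcal/mol, as far as that span reaches from the median; it is the shift's spread that the margin measures: how near either level comes to the true value is another matter. For this step the rule yields -49.8 kcal/mol less 2.0 kcal/mol, that is -51.8 kcal/mol; at ωB97M-V/def2-TZVP the calculation gives -51.4 kcal/mol, a gap of 0.4 kcal/mol, inside the margin.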